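`CC(=O)[CH:7]=[N+:4]=[N-:5].c1cncc(C[C:3]#[CH:9])c1`

I start with what sits where. C7 carries one hydrogen and an acetyl group. C7 is also bonded to N4, and N4 to the terminal N5. In the other molecule C9 is the terminal alkyne carbon, with its hydrogen. C3 is the inner alkyne carbon, and it carries a methylene group that leads on to a pyridine ring.

I write the step down: `CC(=O)[CH:7]=[N+:4]=[N-:5].c1cncc(C[C:3]#[CH:9])c1>>CC(=O)[C@H:7]1[N:4]=[N:5][C:3](Cc2cccnc2)=[CH:9]1`

The step drawn here, read from left to right, is a 1,3-dipolar cycloaddition of a diazo compound to an alkyne.

Now I count the changes. C7-C9 forms. N5-C3 forms. The new ring holds C7, N4, N5, C3 and C9, so it has five atoms. C7-N4 drops to a single bond, and C3-C9 drops from a triple to a double bond. C7 keeps its hydrogen and its acetyl group.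

How high should the climb be? The forecaster reasoned that the acetyl group would pull electron density from C7. It reasoned that this would lower the highest occupied orbital of the dipole. The match with an unactivated alkyne should be poorer than for a bare diazoalkane. The barrier should then be higher than for the parent system.

And the driving force? The forecaster reasoned that two pi bonds would be traded for two sigma bonds. It reasoned that the diazo group would give up its zwitterionic character. It also reasoned that the carbonyl would give up its conjugation with the dipole, and that this should temper the driving force.

Now I need an actual energy. Unless something else is named, barriers are counted from the separated molecules and given in electronic energy, in the gas phase, at ωB97M-V/def2-TZVP//B3LYP-D3(BJ)/def2-SVP. The calculation gives a barrier of 16.8 kcal/mol above the separated molecules, in electronic energy at ωB97M-V/def2-TZVP//B3LYP-D3(BJ)/def2-SVP in the gas phase.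

The blind forecast of 21.0 kcal/mol for the barrier in electronic energy above the separated molecules at ωB97M-V/def2-TZVP//B3LYP-D3(BJ)/def2-SVP in the gas phase lies 4.2 kcal/mol over the calculated value.

Next I keep the geometries and change the method: with the saddle point and the minima on both sides kept as optimised at B3LYP-D3(BJ)/def2-SVP, the barrier in electronic energy above the separated molecules in the gas phase comes to 13.0 kcal/mol at B3LYP-D3(BJ)/def2-SVP, 16.1 kcal/mol at B3LYP-D3(BJ)/def2-TZVP, 18.9 kcal/mol at M06-2X/def2-TZVP, 12.2 kcal/mol at PBE0-D3(BJ)/def2-SVP and 16.8 kcal/mol at ωB97M-V/def2-TZVP.

I measure three of these against the level of the geometry itself.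

Going from B3LYP-D3(BJ)/def2-SVP to B3LYP-D3(BJ)/def2-TZVP//B3LYP-D3(BJ)/def2-SVP, in electronic energy in the gas phase, raises the barrier, counted from the separated molecules, by 3.1 kcal/mol.

Going from B3LYP-D3(BJ)/def2-SVP to M06-2X/def2-TZVP//B3LYP-D3(BJ)/def2-SVP, in electronic energy in the gas phase, raises the barrier, counted from the separated molecules, by 5.9 kcal/mol.

Going from B3LYP-D3(BJ)/def2-SVP to PBE0-D3(BJ)/def2-SVP//B3LYP-D3(BJ)/def2-SVP, in electronic energy in the gas phase, moves the barrier, counted from the separated molecules, by 0.8 kcal/mol: the two values count as about the same.

Now I surround the same structures with a continuum. I take two solvents and two models for each.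

The barrier, counted from the separated molecules, rises by 1.8 kcal/mol on the way from the gas phase into a conductor-like polarizable continuum model of toluene, at B3LYP-D3(BJ)/def2-SVP, in electronic energy.

The barrier, counted from the separated molecules, rises by 1.3 kcal/mol on the way from the gas phase into the SMD (solvation model based on density) continuum model of toluene, at B3LYP-D3(BJ)/def2-SVP, in electronic energy.

The barrier, counted from the separated molecules, rises by 3.4 kcal/mol on the way from the gas phase into a conductor-like polarizable continuum model of acetonitrile, at B3LYP-D3(BJ)/def2-SVP, in electronic energy.

The barrier, counted from the separated molecules, rises by 2.6 kcal/mol on the way from the gas phase into the SMD (solvation model based on density) continuum model of acetonitrile, at B3LYP-D3(BJ)/def2-SVP, in electronic energy.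

Where does the step lead?

The path has a -39.8 kcal/mol reaction energy between the minima at the two ends of the path, in electronic energy at B3LYP-D3(BJ)/def2-SVP in the gas phase.

The calculation adds a -44.0 kcal/mol reaction energy between the minima at the two ends of the path, in electronic energy at ωB97M-V/def2-TZVP//B3LYP-D3(BJ)/def2-SVP in the gas phase.

It also reaches a -50.9 kcal/mol reaction energy between the separate, relaxed molecules of the two sides, in electronic energy at ωB97M-V/def2-TZVP//B3LYP-D3(BJ)/def2-SVP in the gas phase.

The blind forecast of -41.0 kcal/mol for the reaction energy in electronic energy between the separate, relaxed molecules of the two sides at ωB97M-V/def2-TZVP//B3LYP-D3(BJ)/def2-SVP in the gas phase lies 9.9 kcal/mol over the calculated value.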